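Start at the reactant end of the path, with the drawing and nothing taken on trust: `C/[C:8](=[CH:6]/[C:4](C(F)(F)F)=[O:9])[O:2][C:7](=O)c1ccccc1F>>C[C:8](/[CH:6]=[C:4](/C(F)(F)F)[O:9][C:7](=O)c1ccccc1F)=[O:2]`. The step drawn here, read from left to right, is a 1,5-shift of an acyl group between the two oxygens of an enol ester of a 1,3-dicarbonyl compound.

Read the left-hand side atom by atom. A methyl group stands on C8, and C8 carries O2 and a double bond to C6. C6 is joined to C4, which bears the trifluoromethyl group and a double bond to O9. O2 is the ester oxygen: it links C8 to C7, the carbonyl carbon of the fluorobenzoyl group.

Now the right-hand side. C7 is bonded to O9, and O2 has become a ketone oxygen on C8. So O9-C7 forms and O2-C7 breaks. The chain between those two oxygens has to change as well. C8-O2 rises to a double bond, O9-C4 drops to a single bond, C4-C6 rises to a double bond, and C6-C8 drops to a single bond. C7 keeps its own carbonyl oxygen on both sides, and the methyl group on C8 and the trifluoromethyl group on C4 also stay in place.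

A drawing shows the two ends only, and a sceptic wants the stretch between them. Two conventions come first. Barriers are counted from the minimum at the reactant end of the path; unless something else is named they are given in electronic energy, in the gas phase, at B3LYP-D3(BJ)/def2-SVP. Bond orders are Wiberg bond orders in the IAO basis.

Take O9 and C7: how far apart do they stand on the way up, and what does O2-C7 look like there? At 25% of the stretch of the path in which the bonds change the electronic energy at B3LYP-D3(BJ)/def2-SVP in the gas phase is 5.7 kcal/mol above the minimum at the reactant end of the path, with O9-C7 at 2.19 Å (bond order 0.10), O2-C7 at 1.44 Å (0.85).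

C7 remains the atom to watch. Where does the transition state lie? The transition state lies at 53% of the stretch of the path in which the bonds change, and judged by how far the bond changes have come, the transition state is central.

What do O9-C7 and O2-C7 look like at that point? At 53% of the stretch of the path in which the bonds change the electronic energy at B3LYP-D3(BJ)/def2-SVP in the gas phase is 13.8 kcal/mol above the minimum at the reactant end of the path, with O9-C7 at 1.76 Å (bond order 0.45), O2-C7 at 1.77 Å (0.45).

How high is the barrier? The calculation finds a 13.8 kcal/mol barrier in electronic energy above the minimum at the reactant end of the path at B3LYP-D3(BJ)/def2-SVP in the gas phase, and beside it stands a 16.1 kcal/mol barrier in electronic energy above the minimum at the reactant end of the path at ωB97M-V/def2-TZVP//B3LYP-D3(BJ)/def2-SVP in the gas phase.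

The path has a single stage.

Does C7 still hold on to O2 on the far side of the top, and what has become of O9-C7? At 75% of the stretch of the path in which the bonds change the electronic energy at B3LYP-D3(BJ)/def2-SVP in the gas phase is 7.4 kcal/mol above the minimum at the reactant end of the path, with O9-C7 at 1.47 Å (bond order 0.81), O2-C7 at 2.15 Å (0.13). At 75% of that stretch the path is not yet at its end: the energy there lies 6.8 kcal/mol above the minimum at the product end of the path. The step as a whole comes with a 0.6 kcal/mol reaction energy in electronic energy between the minima at the two ends of the path at B3LYP-D3(BJ)/def2-SVP in the gas phase.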